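`[CH:5]#[N+:1][NH-:3].c1coc([C:7]#[CH:6])n1>>c1coc(-[c:7]2[cH:5][n:1][nH:3][cH:6]2)n1`

`[CH:5]#[N+:1][NH-:3].COC(=O)c1ccc([C:7]#[CH:6])cc1>>COC(=O)c1ccc(-[c:7]2[cH:5][n:1][nH:3][cH:6]2)cc1`

Each of the two reactions drawn here, read from left to right, is a 1,3-dipolar cycloaddition of a nitrile imine to an alkyne.

The dipole is the same in the oxazol-2-yl member and in the 4-(methoxycarbonyl)phenyl member: the parent nitrile imine, a three-atom chain of C5, N1 and N3. C5 carries a hydrogen and is triply bonded to N1, which bears the formal plus charge; N3 carries a hydrogen and bears the formal minus charge. The reacting end of the alkyne is the same too: C6 is a terminal carbon with its hydrogen, triply bonded to C7. In both members two bonds form, C5-C7 and N3-C6, and no bond breaks. The triple bonds C5-N1 and C7-C6 stay on as ring bonds of the product, and N1-N3 stays in the ring as well. The five atoms C7, C5, N1, N3 and C6 make up the new ring, a pyrazole with its hydrogen on N3.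

The one group that is changed sits directly on C7, an atom that gains a bond. In the oxazol-2-yl member it is a five-membered ring holding one oxygen and one nitrogen, joined to C7 through the carbon between those two atoms. In the 4-(methoxycarbonyl)phenyl member it is a benzene ring joined to C7, with a methyl ester on the opposite ring carbon, further off from the reacting atoms. Each product carries its group on C7, the ring carbon flanked by C5 and C6.

The zero of both barriers is the separated molecules; the geometries come from B3LYP-D3(BJ)/def2-SVP for both levels; all barriers here are electronic energies in the gas phase; two barriers that lie 1.0 kcal/mol or less apart count as too close to call.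

At B3LYP-D3(BJ)/def2-SVP one finds a barrier of 2.4 kcal/mol for the oxazol-2-yl member and of 6.7 kcal/mol for the 4-(methoxycarbonyl)phenyl member; the gap is 4.3 kcal/mol, and the lower barrier is the oxazol-2-yl member's.

At B3LYP-D3(BJ)/def2-TZVP the calculation gives 4.7 kcal/mol for the oxazol-2-yl member and 8.7 kcal/mol for the 4-(methoxycarbonyl)phenyl member; the gap is 4.0 kcal/mol, and the lower barrier is the oxazol-2-yl member's.

The change from B3LYP-D3(BJ)/def2-SVP to B3LYP-D3(BJ)/def2-TZVP moves the oxazol-2-yl member's barrier by +2.3 kcal/mol and the 4-(methoxycarbonyl)phenyl member's by +2.0 kcal/mol; with its sign, as the 4-(methoxycarbonyl)phenyl member's barrier less the oxazol-2-yl member's, the gap reads +4.3 kcal/mol and then +4.0 kcal/mol: a move of 0.3 kcal/mol.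

Taking the counted pairs of the class together, 59 pairs of 82 reactions, the same change of level moves a barrier by 2.3 kcal/mol in the median and a pair's gap by 0.3 kcal/mol, sizes without sign; eight of ten gaps move by 0.6 kcal/mol or less; where the gap is called at B3LYP-D3(BJ)/def2-SVP, in 28 pairs, the order holds at B3LYP-D3(BJ)/def2-TZVP in 22, turns in none and is too close to call in 6; the count takes in this pair too.

With a further pair of the class in view, the gap at B3LYP-D3(BJ)/def2-SVP stands for the gap at B3LYP-D3(BJ)/def2-TZVP, give or take 0.6 kcal/mol in eight cases of ten; a single barrier is another matter: its median move, 2.3 kcal/mol, is at least twice the gap's, 0.3 kcal/mol; what is counted is what the change of level does to a pair's gap, not the error of either level.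

The gap of this pair moves by 0.3 kcal/mol, which lies within the 0.6 kcal/mol that covers eight cases of ten; and the order stands: the lower barrier is the oxazol-2-yl member's at B3LYP-D3(BJ)/def2-SVP and at B3LYP-D3(BJ)/def2-TZVP.

How often such an estimate holds was counted on some computed cases of the class; for further cases it may hold less often.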